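Let us stay at the reactant end of the path for a while, marker in hand, with every bond as drawn. The step on the board is `COC[C:9](=[O:6])[C@:7]1([O-:1])CC[CH2:5]1>>COC[C@@:9]1([O-:6])[C:7](=[O:1])CC[CH2:5]1`.

We read the left side atom by atom. C7 stands in a four-membered ring of carbons: C7 itself, C5 and two further methylene carbons. C7 also carries O1, which bears the formal negative charge, and C9, which lies outside the ring. C9 is a carbonyl carbon, double-bonded to O6, and its remaining substituent is the methoxymethyl group. C5 is a methylene carbon, bonded to C7 and to one ring neighbour.

Now the right side. The ring has five carbons: C9, C7, C5 and the two other methylene carbons. C9 carries O6, which now bears the formal negative charge, and it keeps the methoxymethyl group. C7 is a ketone carbon, double-bonded to O1. C7 and C9 are bonded to each other on both sides. Only the right side has a stereocentre, C9; the stereo mark on C7 on the left comes from the labelling alone.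

As drawn, from left to right, this step is an alpha-ketol rearrangement of an alkoxide, a carbon group passing from the carbinol carbon to the carbonyl carbon.

Here the carbinol carbon is C7, the carbonyl carbon is C9, and the carbon group that passes is C5, which stays tied to the rest of the ring. Reading the two sides against each other, C5-C9 forms and C7-C5 breaks, so the four-membered ring gives way to a five-membered one. O1-C7 rises to a double bond, and C9-O6 drops to a single bond.

Now we walk the path, and for that we need our terms on the board. Unless something else is named, barriers are counted from the minimum at the reactant end of the path and given in electronic energy, in a conductor-like polarizable continuum model of water, at B3LYP-D3(BJ)/ma-def2-SVP (with p functions on hydrogen); the geometries were optimised in that medium too. By bond order is meant the Wiberg bond order in the IAO basis, by charge the IAO charge. The path runs in one stage.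

Where does the transition state lie? 38% of the stretch of the path in which the bonds change lies before the transition state.

We look at the two bonds on C5. The point at 38% of the stretch of the path in which the bonds change has an electronic energy at B3LYP-D3(BJ)/ma-def2-SVP (with p functions on hydrogen) in a conductor-like polarizable continuum model of water of 10.0 kcal/mol above the minimum at the reactant end of the path, with 2.23 Å for C5-C9 (bond order 0.28), 2.03 Å for C7-C5 (0.42).

What does the climb cost? The calculation finds a barrier of 10.0 kcal/mol at B3LYP-D3(BJ)/ma-def2-SVP (with p functions on hydrogen) in a conductor-like polarizable continuum model of water, in electronic energy, above the minimum at the reactant end of the path. Right beside it stands a barrier of 12.7 kcal/mol at ωB97M-V/def2-TZVP//B3LYP-D3(BJ)/ma-def2-SVP (with p functions on hydrogen) in a conductor-like polarizable continuum model of water, in electronic energy, above the minimum at the reactant end of the path.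

How far have C5-C9 and C7-C5 changed at the transition state, taken as a pair? The two forming and breaking bonds have made 40% of their change in bond order at the transition state, on average: by that measure (under 40% early, over 60% late) it is central; where it lies on the way, in per cent of the stretch, is another measure.

Then we look at C5-C9 and C7-C5 again. The point at 77% of the stretch of the path in which the bonds change has an electronic energy at B3LYP-D3(BJ)/ma-def2-SVP (with p functions on hydrogen) in a conductor-like polarizable continuum model of water of 0.9 kcal/mol above the minimum at the reactant end of the path, with 1.84 Å for C5-C9 (bond order 0.72), 2.19 Å for C7-C5 (0.10). The path goes on beyond the point at 77% of that stretch: the energy there is still 21.0 kcal/mol above the minimum at the product end of the path. The calculation assigns the step a -20.1 kcal/mol reaction energy at B3LYP-D3(BJ)/ma-def2-SVP (with p functions on hydrogen) in a conductor-like polarizable continuum model of water, in electronic energy, between the minima at the two ends of the path.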